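Which bonds have to be made and broken between the labelled atoms of `CC[CH:8]=[N+:3]=[N-:9].C[C:6]([N+](=O)[O-])=[CH2:1]>>CC[C@@H:8]1[N:3]=[N:9][C@:6](C)([N+](=O)[O-])[CH2:1]1`, and how high is the barrier of this step? As drawn, from left to right, this step is a 1,3-dipolar cycloaddition of a diazo compound to an alkene. The bonds to be made are C8-C1 and N9-C6: two bonds form, and each joins one end of the diazo unit to one end of the alkene. No bond breaks outright. C8-N3 drops to a single bond, and C1-C6 drops to a single bond.

The diazo compound `CC[CH:8]=[N+:3]=[N-:9]` has a chain of three reacting atoms, C8, N3 and N9. The middle atom N3 bears a formal positive charge and the terminal atom N9 a formal negative charge. C8 carries one hydrogen and an ethyl group. The alkene `[CH2:1]=[C:6](C)[N+](=O)[O-]` has its double bond between C1 and C6. C1 is a methylene end with two hydrogens, and C6 carries a methyl group and a nitro group. As drawn, the carbon end of the diazo unit meets the methylene end of the alkene, and the terminal nitrogen meets the carbon that bears the nitro group.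

The product `CC[C@H:8]1[CH2:1][C@@:6](C)([N+](=O)[O-])[N:9]=[N:3]1` has a new ring that runs through C8, N3, N9, C6 and C1 and closes back on C8. N3 and N9 are neutral and joined by a double bond. C8 now bears its hydrogen and ethyl group beside N3 and C1, and C6 bears its methyl and nitro groups beside N9 and C1. Both carbons are stereocentres, each drawn with a defined configuration.

Both barriers are electronic energies in the gas phase, counted from the complex of the two partners, on geometries from B3LYP-D3(BJ)/def2-SVP. The two molecules first bind to a complex that lies 7.3 kcal/mol below them at B3LYP-D3(BJ)/def2-SVP; from the separated molecules the saddle point stands at 1.4 kcal/mol: the barriers here count from the complex, where the climb starts. The depth of the complex is no sharp number here: in a double-zeta basis close partners borrow each other's basis functions, and that lowers both the complex and the transition state by a few kcal/mol against the separated molecules. This step's barrier reads 8.7 kcal/mol at B3LYP-D3(BJ)/def2-SVP and 10.7 kcal/mol at ωB97M-V/def2-TZVP, a move by +2.0 kcal/mol. In its class, 674 steps computed alike, the same change comes to +2.0 kcal/mol in the median and to between +1.0 kcal/mol and +3.0 kcal/mol in eight of ten: this step lies inside that span. For a next step of this class computed alike: add the class's median to the barrier at B3LYP-D3(BJ)/def2-SVP and allow for 1.0 kcal/mol: in eight of ten or more of these steps the sum lay that near the barrier at ωB97M-V/def2-TZVP. For this step the sum is 10.7 kcal/mol and the barrier at ωB97M-V/def2-TZVP 10.7 kcal/mol: 0.0 kcal/mol apart, within the allowance; taken as it is, the barrier at B3LYP-D3(BJ)/def2-SVP misses that at ωB97M-V/def2-TZVP by 2.0 kcal/mol; this step is one of the 674 steps counted.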